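`CC/[CH:2]=[N+:5](/C)[CH2-:6].CO/[CH:7]=[CH:3]/C>>CC[C@H:2]1[N:5](C)[CH2:6][C@@H:7](OC)[C@@H:3]1C`

`C[N+:5](=[CH2:2])[CH2-:6].CO/[CH:7]=[CH:3]/C>>CO[C@@H:7]1[CH2:6][N:5](C)[CH2:2][C@H:3]1C`

As drawn, from left to right, either reaction is a 1,3-dipolar cycloaddition of an azomethine ylide to an alkene.

The single change between the two structures lies at C2 of the azomethine ylide: the ethyl member carries an ethyl group there, and the hydrogen member carries a hydrogen atom in its place. C2 bears one further hydrogen atom in both members and forms one end of the ylide. The middle atom, N5, holds a formal positive charge and a methyl group; it is joined by a double bond to C2 and by a single bond to C6, the methylene end with the formal negative charge. The alkene is the same molecule in both reactions, an enol ether: C7 bears a methoxy group, and C3 bears a methyl group. Both reactions form two new bonds, C2-C3 and C6-C7. C2-N5 drops to a single bond, as does C3-C7, and the drawing shows no bond breaking outright. The changed group thus stands on an atom that gains a bond. Each product is a pyrrolidine, a saturated five-membered ring of N5, C2, C3, C7 and C6, with methyl groups on N5 and C3 and a methoxy group on C7. The ethyl member's product has the ethyl group on C2; the hydrogen member's product has a methylene group at C2.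

Two barriers that lie 1.0 kcal/mol or less apart count as too close to call; no structure is optimised anew for either level: the geometries are those of B3LYP-D3(BJ)/def2-SVP; the barriers are given in electronic energy, in the gas phase; for either member a barrier is the height above the separated molecules. The members are compared by their endo transition states, and the exo ones are left out. Endo and exo go by the alkene's methyl group here, and not by its ether group. At M06-2X/def2-TZVP the barrier is 6.2 kcal/mol for the ethyl member and 4.1 kcal/mol for the hydrogen member; between the two lies a gap of 2.1 kcal/mol, the hydrogen member being the lower. For the ethyl member the barrier at ωB97M-V/def2-TZVP is 5.7 kcal/mol, for the hydrogen member it is 4.0 kcal/mol; between the two lies a gap of 1.7 kcal/mol, the hydrogen member being the lower. The ethyl member's barrier moves by -0.5 kcal/mol from M06-2X/def2-TZVP to ωB97M-V/def2-TZVP, the hydrogen member's by -0.1 kcal/mol; the hydrogen member's barrier less the ethyl member's makes a gap of -2.1 kcal/mol before the change and of -1.7 kcal/mol after, a move of 0.4 kcal/mol. For the 128 pairs counted in this class, which 141 reactions make up, the median size of a barrier's move is 0.2 kcal/mol, that of a gap's move 0.2 kcal/mol; 0.4 kcal/mol or less is the move of eight gaps in ten; where the gap is called at M06-2X/def2-TZVP, in 89 pairs, the order holds at ωB97M-V/def2-TZVP in 85, turns in none and is too close to call in 4; this pair is one of those counted. With a further pair of the class in view, the gap at M06-2X/def2-TZVP carries over to ωB97M-V/def2-TZVP as it is, within 0.4 kcal/mol in eight cases of ten; a barrier's own median move, 0.2 kcal/mol, does not exceed a gap's 0.2 kcal/mol; how true either level is lies outside these numbers. The gap of this pair moves by 0.4 kcal/mol, which lies within the 0.4 kcal/mol that covers eight cases of ten; the hydrogen member has the lower barrier at M06-2X/def2-TZVP and at ωB97M-V/def2-TZVP alike: the order holds.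

How often such an estimate holds was counted on some computed cases of the class; for further cases it may hold less often.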